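Which groups sit on the reacting atoms? The reaction as drawn shows them: `CC[C@@:5]1(c2ccco2)[CH2:6][C:3](=O)[O:7]1>>CC[C:5](c1ccco1)=[CH2:6].O=[C:3]=[O:7]`.

The step drawn here, read from left to right, is a loss of carbon dioxide from a beta-lactone ([2+2] cycloreversion to an alkene).

What is the molecule on the left? Its core is a ring of four atoms, running C5, C6, C3, O7 and back to C5. C3 is the carbonyl carbon of the lactone: it carries a double bond to an oxygen with no label and a single bond to the ring oxygen O7. C6 is a methylene carbon with two hydrogens, lying between C3 and C5.

What sits on C5? This carbon holds no hydrogen. Besides its ring bonds to C6 and O7, it bears an ethyl group and a furan ring, attached through the furan carbon next to the furan oxygen. C5 has four different neighbours and is a stereocentre, drawn as one enantiomer. Neither the ethyl group nor the furan ring has a bond that changes.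

Which bonds break? Two, and both lie in the ring: C6-C3 breaks and C5-O7 breaks. These two bonds stand opposite each other in the ring, so it is cut into two pieces of two atoms each, C5 with C6 and C3 with O7. No pair of atoms that was unbonded becomes bonded.

What is new in the products? C6-C5 rises to a double bond, and O7-C3 rises to a double bond. C5 now bears the ethyl group, the furan ring and the double bond to C6, and no stereocentre remains there. C6 is a terminal methylene carbon of the alkene. C3 now bears two double bonds to oxygen, as the carbon of carbon dioxide.

Both barriers count from the reactant at its lowest located minimum, at B3LYP-D3(BJ)/def2-SVP, with geometries and harmonic frequencies of that level, as an ideal gas at 298.15 K and 1 atm; in this class one molecule passes through the saddle point. From electronic to Gibbs free energy a barrier adds three changes: zero-point energy, thermal enthalpy, and entropy times minus the temperature. The barrier goes from 25.3 kcal/mol in electronic energy to 22.9 kcal/mol in free energy: by -2.4 kcal/mol. One molecule keeps its translation and nearly all its rotation: the entropy term alone comes to -0.8 kcal/mol. 170 reactions counted for the class: a median correction of -2.9 kcal/mol, four in five between -3.4 kcal/mol and -2.3 kcal/mol; here it lies inside that range. For a further reaction of the class: its electronic barrier less 2.9 kcal/mol, margin 0.6 kcal/mol: enough in at least four of five counted reactions. For this reaction the median correction gives 22.4 kcal/mol, the computed barrier 22.9 kcal/mol: a gap of 0.5 kcal/mol, inside the margin. B3LYP-D3(BJ)/def2-SVP puts this step's electronic barrier too low: on the same geometries ωB97M-V/def2-TZVP gives 33.3 kcal/mol.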